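`O=[C:3]=[CH:1]Cl.C[C:8](C)=[C:2]=O`

In the drawing, chlorine and hydrogen sit on C1 of chloroketene, `O=[C:3]=[CH:1]Cl`, next to the carbonyl carbon C3, and two methyl groups sit on C8 of dimethylketene, `C[C:8](C)=[C:2]=O`, next to the carbonyl carbon C2. The reaction as drawn is `O=[C:3]=[CH:1]Cl.C[C:8](C)=[C:2]=O>>C[C:8]1(C)[C:3](=O)[C@@H:1](Cl)[C:2]1=O`. As drawn, from left to right, this step is a [2+2] cycloaddition of two ketenes to a cyclobutane-1,3-dione. Each ketene brings one carbon-carbon double bond to the step: C1-C3 in chloroketene and C8-C2 in dimethylketene. Two bonds form, C1-C2 and C3-C8, and each new bond joins the substituted carbon of one ketene to the carbonyl carbon of the other. C1-C3 drops to a single bond, and C8-C2 drops to a single bond. The product is a ring of four carbons with its two carbonyl groups opposite each other. C1 is drawn there with a stereo mark, but it is not a stereocentre, as only the labels tell its ring branches apart. The level is B3LYP-D3(BJ)/def2-SVP throughout, and the kind of energy is electronic; the zero of every barrier is the separated molecules; no structure was relaxed in a solvent model: each such model acts on the gas-phase geometries as they are. This step's barrier is 18.0 kcal/mol in the gas phase and 14.2 kcal/mol in a conductor-like polarizable continuum model of acetonitrile, a shift of -3.8 kcal/mol with the change of medium. Among the steps counted for the class, 45 in all, the shifts centre on a median of -4.7 kcal/mol, with eight of ten inside -6.5 kcal/mol to -3.3 kcal/mol; this step belongs to those counted and lies within that span. Should a further step of the class come up, the barrier in the gas phase less 4.7 kcal/mol serves as the estimate of the one in the conductor-like model of acetonitrile, in most cases within 1.8 kcal/mol, the span's greatest distance from the median; what the margin covers is the shift's spread among the counted steps, not a model's error. Taking this step as the case, 18.0 kcal/mol less 4.7 kcal/mol is 13.3 kcal/mol; in the conductor-like model of acetonitrile the calculation finds 14.2 kcal/mol, and that leaves 0.9 kcal/mol, inside the margin; without the 4.7 kcal/mol of the rule the gap is 3.8 kcal/mol.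

How often such an estimate holds was counted on some computed cases of the class; for further cases it may hold less often.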